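In `O[C:3](O)=[O:4].C[CH2:1]C>>C[CH:1](C)[C:3](O)(O)[OH:4]`, the carbon C3 carries two hydroxyl groups and a double bond to O4, and the carbon C1 carries two methyl groups and two hydrogens, one of them H1. In this step, as in every member of its class, a carbon-carbon bond forms, a hydrogen-oxygen bond forms, a carbon-hydrogen bond breaks and a carbon-oxygen double bond becomes a single bond; the members are steps that start from two molecules, all from a public data set and recomputed here. The class takes in which changing bonds share an atom and leaves out all else in a structure; in size the members go up to 10 non-hydrogen atoms.

The molecule `[O:4]=[C:3](O)O` is carbonic acid: C3 is its only carbon, and O4 is its carbonyl oxygen. The molecule `C[CH2:1]C` is propane, a plain hydrocarbon with C1 as its middle carbon. H1 is the hydrogen that changes partner: C1-H1 breaks and H1-O4 forms on the carbonyl oxygen. C1-C3 forms as a new bond between the middle carbon of propane and the central carbon of the acid. C3-O4 drops to a single bond in the same step. At the saddle point, the reacting atoms C1, C3, O4 and H1 form a ring of four atoms. In the product `C[CH:1](C)[C:3](O)(O)[OH:4]`, C3 bears three hydroxyl groups and C1, with O4 now one of the hydroxyl oxygens, and C1 bears two methyl groups, one hydrogen and C3.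

One level throughout, B3LYP-D3(BJ)/def2-SVP, gas phase, geometries and harmonic frequencies included; in this class two molecules meet at the saddle point; each barrier is taken from the separated molecules. The energy that vibrations keep at absolute zero, the zero-point energy, differs between starting point and saddle point: that difference is added to the electronic barrier. With zero-point energy the barrier of this step reads 75.5 kcal/mol, in electronic energy 78.8 kcal/mol: they differ by the correction, -3.3 kcal/mol. Four in five of 86 counted steps of the class show a correction from -2.9 kcal/mol to -1.0 kcal/mol, median -2.0 kcal/mol; this step's correction lies under that range. The rule to carry over: electronic barrier less 2.0 kcal/mol gives the barrier with zero-point energy, within 1.0 kcal/mol for at least four in five counted steps. What the median correction gives here, 76.8 kcal/mol, misses the computed 75.5 kcal/mol by 1.3 kcal/mol: outside the margin.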